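In `O=[c:5]1[o:1][n:2][c:8](-[c:4]2ccc(OC(F)(F)F)nc2)[o:6]1>>O=[C:5]=[O:1].FC(F)(F)Oc1cc[c:4]([N:2]=[C:8]=[O:6])cn1` the bonds to be made and broken are these: C4-N2 forms, joining the pyridine carbon C4 to the nitrogen N2; C4-C8 breaks, detaching that same carbon from C8; N2-O1 and C5-O6 break, opening the other ring at two places. The reactant is a neutral molecule with two rings and no formal charges. One is a ring of five atoms, and the other is a pyridine ring of six. The five-membered ring runs from the carbonyl carbon C5 through O1 to N2, on to C8, and through O6 back to C5. C5 bears an exocyclic oxygen, and C8 carries a double bond to N2 and its single bond to C4, the one substituent on that ring. In the pyridine ring, C4 stands two atoms from the ring nitrogen, and the carbon para to C4, itself next to that nitrogen, bears a trifluoromethoxy group. The products are two molecules: carbon dioxide, in which C5 bears O1 and its exocyclic oxygen by double bonds, and an isocyanate, in which N2 sits on the pyridine ring at C4 and C8 bears N2 and O6 by double bonds.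

We have computed 50 reactions of this reaction's class ourselves and counted them into a card (a summary in numbers, counted over reactions of one class); as drawn, each of them is a loss of carbon dioxide from a dioxazolone to an isocyanate (the Lossen type); without exception they start from a 1,4,2-dioxazol-5-one whose position 3 bears a pyridin-3-yl ring with a group at its own position 6. The setting: electronic energy, ωB97M-V/def2-TZVP//B3LYP-D3(BJ)/def2-SVP, the gas phase; a barrier is measured from the minimum at the reactant end of the path. Half of the card's barriers lie under 44.5 kcal/mol, half over it; the middle eight tenths reach from 44.1 kcal/mol to 45.0 kcal/mol. Tried on its own members, each left out in turn, the median of the others misses the calculated barrier by 0.3 kcal/mol on the mean; 100% of these estimates lie within two kcal/mol. Without this reaction in the count the card's median, its estimate, is 44.5 kcal/mol. This reaction's own calculation finds a barrier of 44.0 kcal/mol. Against the card's middle eight tenths this barrier lies at the span's lower edge, within 0.1 kcal/mol of that end. At 0.5 kcal/mol too high, the estimate's miss is larger than the card's mean error of 0.3 kcal/mol. At the saddle point, C4-N2 measures 2.13 Å to 2.16 Å in eight of ten of the card's reactions, 2.15 Å by the card's estimate and 2.15 Å in the calculation; C4-C8 measures 1.52 Å to 1.53 Å in eight of ten of the card's reactions, 1.52 Å by the card's estimate and 1.52 Å in the calculation; N2-O1 measures 1.91 Å to 1.95 Å in eight of ten of the card's reactions, 1.93 Å by the card's estimate and 1.92 Å in the calculation; C5-O6 measures 2.06 Å to 2.20 Å in eight of ten of the card's reactions, 2.13 Å by the card's estimate and 2.18 Å in the calculation.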